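`C[c:1]1[n:5][o:3][c:2](N)[cH:9]1`

Notes to self on the ring opening of the aminoisoxazole pair. Bonds to track: C2-H9 forms, C9-H9 breaks, and the ring bond O3-C2 breaks. H9 moves from C9 to its neighbour C2, and the five-membered ring opens at oxygen. The methyl member goes as `C[c:1]1[n:5][o:3][c:2](N)[cH:9]1>>C[C:1]([N:5]=[O:3])=[C:9]=[CH:2]N`, starting from `Cc1cc(N)on1`. The hydrogen member goes as `N[c:2]1[o:3][n:5][cH:1][cH:9]1>>N[CH:2]=[C:9]=[CH:1][N:5]=[O:3]`, starting from `Nc1ccno1`.

What is changed: the group on C1, methyl in one case and hydrogen in the other. C1 itself gets no new bond and gives none up as drawn. It is bonded to C9, the carbon that gives up H9, and to N5. The swap therefore sits next to a reacting atom, one position away from the hydrogen shift and on the far side of the ring from C2.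

Open questions. How high is the climb, and does the group on C1 move it? How far has each bond come at the saddle point? Where does the step end?

For bookkeeping, energies are given in electronic energy at ωB97M-V/def2-TZVP//B3LYP-D3(BJ)/def2-SVP in the gas phase, unless something else is named, and a barrier is counted from the minimum at the reactant end of the path. The calculation finds that the barrier in electronic energy above the minimum at the reactant end of the path at ωB97M-V/def2-TZVP//B3LYP-D3(BJ)/def2-SVP in the gas phase of the methyl member and that of the hydrogen member lie 0.1 kcal/mol apart, which counts as about the same.

Now the transition states, bond by bond; by bond order is meant the Wiberg bond order in the IAO basis, at B3LYP-D3(BJ)/def2-SVP. C9 is the neighbour of C1. C9-H9 is the bond to ask about at the start. The calculation gives that C9-H9 at the transition state of the hydrogen member, 1.62 Å, and that bond at the transition state of the methyl member, 1.64 Å, are about the same. Next the receiving end of the hydrogen, where C2-H9 at the transition state of the hydrogen member, 1.17 Å, and that bond at the transition state of the methyl member, 1.17 Å, are about the same. Then the ring bond at oxygen: C2-O3 at the transition state of the hydrogen member, 1.46 Å, and O3-C2 at the transition state of the methyl member, 1.45 Å, are about the same.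

Which bond has come further within each member? For the methyl member, at the transition state of the methyl member, C9-H9 and C2-H9 are about equally far along, and at the transition state of the methyl member, C2-H9 is further along than O3-C2. For the hydrogen member, at the transition state of the hydrogen member, C9-H9 and C2-H9 are about equally far along, and C2-H9 is further along than C2-O3 at the transition state of the hydrogen member.

How far along overall? By the calculation, the mean share of their change in bond order that the three forming and breaking bonds have made at the transition state of the hydrogen member, 59%, and that at the transition state of the methyl member, 60%, are about the same. On position, the transition state of the methyl member is late, while the transition state of the hydrogen member is central. How evenly do the bonds change? The calculation gives that the synchronicity at the transition state of the hydrogen member, 0.71, and that at the transition state of the methyl member, 0.70, are about the same.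

Where does the step end? By the calculation, the reaction energy in electronic energy between the minima at the two ends of the path at ωB97M-V/def2-TZVP//B3LYP-D3(BJ)/def2-SVP in the gas phase for the hydrogen member, 67.0 kcal/mol, is lower than that for the methyl member, 68.4 kcal/mol.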